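`COB(OC)[C:3]1=[CH:11][C@H:10]2[O:7][C:9](=O)[C@:5]1(C(F)(F)F)[CH:6]=[CH:8]2>>O=[C:9]=[O:7].COB(OC)[c:3]1[c:5](C(F)(F)F)[cH:6][cH:8][cH:10][cH:11]1`

`COB(OC)[C:3]1=[CH:11][C@H:10]2[O:7][C:9](=O)[C@:5]1(F)[CH:6]=[CH:8]2>>O=[C:9]=[O:7].COB(OC)[c:3]1[c:5](F)[cH:6][cH:8][cH:10][cH:11]1`

Taken from left to right as drawn, the one reaction is a retro-Diels-Alder loss of carbon dioxide from the bicyclic adduct of a 2-pyrone and an alkyne and so is the other.

Where the trifluoromethyl member carries a trifluoromethyl group, the fluoro member carries a fluorine atom. The left-hand side of each reaction is one bicyclic molecule built on a six-membered carbon ring. A bridge spans that ring: the carbonyl carbon C9 is bonded to C5, and O7 is bonded to C9 and C10. A dimethoxyboryl group stands on C3, and C3-C11 and C6-C8 are drawn as double bonds. The right-hand side of each reaction has two molecules: carbon dioxide, which holds C9, O7 and the carbonyl oxygen, and a benzene ring bearing the dimethoxyboryl group. Two bonds break in both reactions: C5-C9 and C10-O7. O7-C9 rises to a double bond. C5-C6, C5-C3, C8-C10 and C10-C11, drawn single on the left-hand side, gain double-bond character as bonds of the benzene ring. The double bonds C3-C11 and C6-C8 give way to bonds of that ring. The changed group stands on C5 on both sides, and thus directly on an atom that loses a bond. On the left-hand side C5 is a saturated carbon bonded to C3, C6, C9 and the group. On the right-hand side it is a ring carbon bonded to C3, C6 and the group, with the dimethoxyboryl group on the neighbouring C3. C10, the other carbon that loses a bond, lies across the ring from C5.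

What is compared throughout is the reaction energy at B3LYP-D3(BJ)/def2-SVP in the gas phase; both reaction energies are defined alike: the difference between the separate, relaxed molecules of the two sides, with the left-hand side subtracted; lower means more negative or less positive, and a lower member is named only where the two differ by more than 1.0 kcal/mol; the same structures, optimised at B3LYP-D3(BJ)/def2-SVP, are used for both kinds of energy, and the harmonic frequencies come from that level; the zero-point-corrected energy of a molecule is its electronic energy together with what its harmonic vibrations hold at absolute zero. The trifluoromethyl member's reaction energy in electronic energy amounts to -48.1 kcal/mol, the fluoro member's to -49.4 kcal/mol: a difference of 1.3 kcal/mol, and the fluoro member lies lower. For the reaction energy in the zero-point-corrected energy the calculation returns -49.8 kcal/mol for the trifluoromethyl member and -51.2 kcal/mol for the fluoro member; the difference comes to 1.4 kcal/mol, and the lower value belongs to the fluoro member. On paper, the fluoro member's reaction forwards and the trifluoromethyl member's backwards add up to an exchange, whose energy is the fluoro member's reaction energy less the trifluoromethyl member's. The trifluoromethyl member's reaction energy shifts by -1.7 kcal/mol between electronic energy and the zero-point-corrected energy; the fluoro member's shifts by -1.8 kcal/mol; the difference reads -1.3 kcal/mol in electronic energy and -1.4 kcal/mol in the zero-point-corrected energy and so changes by 0.1 kcal/mol. Within the class (326 counted pairs from 245 reactions), by size, reaction energies shift by 1.8 kcal/mol in the median and differences change by 0.1 kcal/mol; eight in ten differences change by no more than 0.2 kcal/mol; a lower member can be named in electronic energy in 247 pairs: in the zero-point-corrected energy the same member is lower in 240, the other in none, and the call is too close in 7; this pair is part of that count. In the case of one more pair from this class, the difference in electronic energy is kept as the estimate in the zero-point-corrected energy, with 0.2 kcal/mol either way covering eight cases out of ten; the lower member stays the lower in 240 of 247 pairs that can be ranked; the 0.1 kcal/mol of a difference compares with 1.8 kcal/mol for a reaction energy on its own: at least double; the counts compare one setting with the other and give no verdict on the harmonic treatment. In this pair the difference changes by 0.1 kcal/mol, within the rule's 0.2 kcal/mol; the fluoro member stays the lower member, in electronic energy and in the zero-point-corrected energy.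

How often such an estimate holds was counted on some computed cases of the class; for further cases it may hold less often.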